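Here is the step as drawn: `COC(=O)C[C:6]1=[C:2](C)[CH2:5]N(C)[CH2:4]1>>COC(=O)C[c:6]1[c:2](C)[cH:5]n(C)[cH:4]1.[H][H]`. The ring has five members, a nitrogen and four carbons, and the nitrogen carries a methyl group. C4 and C5 are the two saturated ring carbons, and both are bonded to that nitrogen. Next to C5 stands C2 with its methyl group. Next to C4 stands C6, which carries the side chain ending in the methyl ester. C2 and C6 share the one ring double bond. C4-H4 breaks, H5-C5 breaks, and H5-H4 forms. C5-C2 rises to a double bond, C6-C4 rises to a double bond, and C2-C6 drops to a single bond. The step drawn here, read from left to right, is a loss of dihydrogen from a five-membered ring (a 1,4-elimination across the ring).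

The forecaster pictured one cyclic transition state in which both carbon-hydrogen bonds stretch while the two hydrogens pair up. The forecaster reasoned that two strong carbon-hydrogen bonds had to be largely broken before the new ring and the new hydrogen-hydrogen bond paid anything back. It reasoned that the nitrogen should weaken the neighbouring carbon-hydrogen bonds somewhat. It thought the methyl on C2 and the side chain on C6 would only slightly perturb the double bond. The forecaster judged that the new hydrogen-hydrogen bond and the new carbon-carbon double bond would not quite repay the two carbon-hydrogen bonds. It argued that gaining a pyrrole ring should be worth less than gaining a benzene ring. It expected the reaction to end uphill.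

Now the energies. Unless something else is named, barriers are counted from the reactant at its lowest located minimum and given in electronic energy, in the gas phase, at ωB97M-V/def2-TZVP//B3LYP-D3(BJ)/def2-SVP. The calculation finds a barrier of 48.5 kcal/mol at ωB97M-V/def2-TZVP//B3LYP-D3(BJ)/def2-SVP in the gas phase, in electronic energy, above the reactant at its lowest located minimum. The blind forecast of 51.0 kcal/mol for the barrier in electronic energy above the reactant at its lowest located minimum at ωB97M-V/def2-TZVP//B3LYP-D3(BJ)/def2-SVP in the gas phase lies 2.5 kcal/mol over the calculated value. A second starting point gives a barrier of 48.5 kcal/mol at ωB97M-V/def2-TZVP//B3LYP-D3(BJ)/def2-SVP in the gas phase, in electronic energy, above the minimum at the reactant end of the path.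

Now hold the structures still and change the level. Keeping the structures of the saddle point and of the minima on both sides as B3LYP-D3(BJ)/def2-SVP gave them, the barrier in electronic energy above the reactant at its lowest located minimum in the gas phase is 46.1 kcal/mol at B3LYP-D3(BJ)/def2-SVP, 45.3 kcal/mol at PBE0-D3(BJ)/def2-SVP, 45.6 kcal/mol at PBE0-D3(BJ)/def2-TZVP, 49.6 kcal/mol at ωB97X-D/def2-SVP and 48.5 kcal/mol at ωB97M-V/def2-TZVP. Taking the shifts one at a time, set against B3LYP-D3(BJ)/def2-SVP, PBE0-D3(BJ)/def2-SVP//B3LYP-D3(BJ)/def2-SVP moves the barrier, counted from the reactant at its lowest located minimum, by 0.8 kcal/mol: the two values count as about the same; both barriers are in electronic energy in the gas phase. Next, set against B3LYP-D3(BJ)/def2-SVP, PBE0-D3(BJ)/def2-TZVP//B3LYP-D3(BJ)/def2-SVP moves the barrier, counted from the reactant at its lowest located minimum, by 0.5 kcal/mol: the two values count as about the same; both barriers are in electronic energy in the gas phase. The third shift is this: set against B3LYP-D3(BJ)/def2-SVP, ωB97X-D/def2-SVP//B3LYP-D3(BJ)/def2-SVP raises the barrier, counted from the reactant at its lowest located minimum, by 3.5 kcal/mol; both barriers are in electronic energy in the gas phase.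

Last comes the surrounding medium. At B3LYP-D3(BJ)/def2-SVP, in electronic energy, a conductor-like polarizable continuum model of acetonitrile in place of the gas phase lowers the barrier, counted from the reactant at its lowest located minimum, by 1.3 kcal/mol. Switching models, at B3LYP-D3(BJ)/def2-SVP, in electronic energy, the SMD (solvation model based on density) continuum model of acetonitrile in place of the gas phase lowers the barrier, counted from the reactant at its lowest located minimum, by 1.3 kcal/mol. Moving to the other solvent, at B3LYP-D3(BJ)/def2-SVP, in electronic energy, a conductor-like polarizable continuum model of toluene in place of the gas phase moves the barrier, counted from the reactant at its lowest located minimum, by 0.7 kcal/mol: the two values count as about the same. Switching models again, at B3LYP-D3(BJ)/def2-SVP, in electronic energy, the SMD (solvation model based on density) continuum model of toluene in place of the gas phase moves the barrier, counted from the reactant at its lowest located minimum, by 0.5 kcal/mol: the two values count as about the same.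

That leaves where the step leads. The path closes on a reaction energy of 6.2 kcal/mol at ωB97M-V/def2-TZVP//B3LYP-D3(BJ)/def2-SVP in the gas phase, in electronic energy, between the minima at the two ends of the path. The same path carries a reaction energy of 4.1 kcal/mol at B3LYP-D3(BJ)/def2-SVP in the gas phase, in electronic energy, between the minima at the two ends of the path. The two sides show a reaction energy of 8.2 kcal/mol at ωB97M-V/def2-TZVP//B3LYP-D3(BJ)/def2-SVP in the gas phase, in electronic energy, between the separate, relaxed molecules of the two sides. The blind forecast of 8.0 kcal/mol for the reaction energy in electronic energy between the separate, relaxed molecules of the two sides at ωB97M-V/def2-TZVP//B3LYP-D3(BJ)/def2-SVP in the gas phase lies 0.2 kcal/mol under the calculated value and counts as a hit.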